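The question is which bonds change in the step `CO[C:7]([N-:1][N+:6]#[C:8]C)=[C:3](C)[CH3:10]>>CO/[C:7](=[N:1]/[N:6]=[CH:8]/C)[C:3](C)=[CH2:10]`, and where this step stands among the steps of its class.

In the reactant, `C[C:8]#[N+:6][N-:1][C:7](OC)=[C:3](C)[CH3:10]`, C8 carries a methyl group and is triply bonded to N6, which bears a formal positive charge. N1, joined to N6, bears a formal negative charge and is also bonded to C7. C7 carries a methoxy group and is doubly bonded to C3, and C3 carries two methyl groups. One of these is C10, with H10 among its three hydrogens.

The step drawn here, read from left to right, is a [1,6] shift of hydrogen from a methyl group, cis to the dipole on the far carbon of the vinyl group, to the nitrile carbon of an N-vinyl nitrile imine, giving an azine.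

This shift is one of two rival steps of this nitrile imine, and this calculation does not show it to beat the other, ring closure to a 4H-pyrazole; with an alkoxy group on its inner carbon the product has an azine's skeleton, but strictly it is a hydrazonate ester.

The product, `[CH2:10]=[C:3](C)/[C:7](=[N:1]\[N:6]=[CH:8]\C)OC`, has no formal charge on any atom. H10-C8 is the new bond and H10-C10 is gone: H10 passes from C10 to C8. C10 becomes a methylene end, as C10-C3 rises to a double bond. C3-C7 drops to a single bond. C7-N1 rises to a double bond, and C7 now bears the methoxy group, C3 and N1. N6-C8, drawn triple in the reactant, is drawn double in the product, where C8 bears the former H10, its methyl group and N6.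

Electronic energies in the gas phase are used throughout; the two levels differ in how the energy is computed, not in the structures: the geometries are those of B3LYP-D3(BJ)/def2-SVP; by reaction energy is meant the difference between the reactant and the product, each at its lowest located minimum.

At M06-2X/def2-TZVP this step's reaction energy is -31.0 kcal/mol; at ωB97M-V/def2-TZVP it is -34.7 kcal/mol: a shift of -3.7 kcal/mol.

Over 99 counted steps of this class, the same change of level shifts the reaction energy by -3.7 kcal/mol in the median, by -5.1 kcal/mol to -2.9 kcal/mol in eight of ten; among those counted, this step lies inside that span.

Given a further step of the class, the estimate of the reaction energy at ωB97M-V/def2-TZVP is the value at M06-2X/def2-TZVP less 3.7 kcal/mol, usually to within 1.4 kcal/mol, that span's farthest reach from its median; that margin is on the change of level alone.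

On this step -31.0 kcal/mol less 3.7 kcal/mol gives -34.7 kcal/mol, which is the value computed at ωB97M-V/def2-TZVP to the tenth; taken over unchanged, the value at M06-2X/def2-TZVP would lie 3.7 kcal/mol from the one at ωB97M-V/def2-TZVP.

How often such an estimate holds was counted on some computed cases of the class; for further cases it may hold less often.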